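Seeing the two structures, one would ask first which atom changes partner. The reaction as drawn is `CO[C:3](=O)[C@@:6]1(C)[CH:4]=[CH:7][C:8](C(F)(F)F)=[CH:2]1>>CO[C:3](=O)[C@@H:4]1[C:6](C)=[CH:2][C:8](C(F)(F)F)=[CH:7]1`. The step drawn here, read from left to right, is a [1,5]-sigmatropic shift of an acyl group around a cyclopentadiene ring. In the reactant, C3 is the carbonyl carbon of the ester group and is bonded to C6, a ring carbon that also bears the methyl group. C4 is the ring neighbour of C6. The ring has five members, its drawn double bonds are C4-C7 and C8-C2, and the trifluoromethyl group stands on C8. C3-C6 breaks and C3-C4 forms. C6-C2 and C7-C8 each rise to a double bond, while C4-C7 and C8-C2 each drop to a single bond.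

The forecaster reasoned that the ester carbon should be a good migrating group. It argued that this carbon could accept electron density from the diene during the move. It pictured the flat carbonyl carbon sitting over the ring edge at small cost. The forecaster expected a barrier well below that of a simple alkyl group on the move. It expected that barrier to be similar to or somewhat below that of a hydrogen on the same ring. The trifluoromethyl group was thought to withdraw electron density and to raise the barrier slightly. The forecaster inferred one figure for the free energy of activation from these points. The forecaster reasoned that the product should be more stable than the reactant. It argued that C6 should pay a price for bearing both methyl and ester in the reactant. The forecaster concluded that the transition state should therefore lie a little before the midpoint. It expected an early transition state with a geometry still resembling the reactant. It expected C3-C6 to be somewhat shorter than C3-C4. The forecaster guessed a separate length for each of these two bonds.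

Unless something else is named, barriers are counted from the minimum at the reactant end of the path and given in free energy (harmonic, 1 M), in the gas phase, at ωB97M-V/def2-TZVP//B3LYP-D3(BJ)/def2-SVP. The calculation gives a 29.4 kcal/mol barrier above the minimum at the reactant end of the path, in free energy (harmonic, 1 M) at ωB97M-V/def2-TZVP//B3LYP-D3(BJ)/def2-SVP in the gas phase. The blind forecast of 25.0 kcal/mol for the barrier in free energy (harmonic, 1 M) above the minimum at the reactant end of the path at ωB97M-V/def2-TZVP//B3LYP-D3(BJ)/def2-SVP in the gas phase turned out 4.4 kcal/mol too low. Next comes a reaction energy that comes to -3.0 kcal/mol between the minima at the two ends of the path, in free energy (harmonic, 1 M) at ωB97M-V/def2-TZVP//B3LYP-D3(BJ)/def2-SVP in the gas phase.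

The path runs in one stage. Its saddle point has a single imaginary frequency of 611i cm-1. Of the stretching of the two forming and breaking bonds in the imaginary mode, C3-C4 makes up 52%. The breaking bond starts out with C3-C6 at 1.54 Å at the reactant end of the path. The optimised structure then has C3-C6 at 1.88 Å at the transition state. The forecast of 2.10 Å for C3-C6 turned out 0.22 Å too long. For the forming bond, the computed geometry has C3-C4 at 1.87 Å. As to that distance, the forecast of 2.20 Å for C3-C4 turned out 0.33 Å too long. The path ends with C3-C4 at 1.53 Å at the product end of the path. C3-C4 at the transition state, 1.87 Å, and C3-C6, 1.88 Å, are about the same.

The charges are IAO charges and the bond orders are of Wiberg's kind, in the IAO basis, at B3LYP-D3(BJ)/def2-SVP. The two bonds on the move carry a C3-C4 bond order of 0.44 at the transition state and a C3-C6 bond order of 0.43. Two ring bonds come with a C6-C2 bond order of 1.32 and a C7-C8 bond order of 1.39. Two others come with a C4-C7 bond order of 1.36 and a C8-C2 bond order of 1.42. C3-C4 has made 46% of its change in bond order, and C3-C6 has made 53% of its change in bond order. On average the two forming and breaking bonds stand at 49% of their change in bond order. The blind forecast that the transition state would be early does not hold: this is a central transition state.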